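Two bonds have to be made in `N#C[C:9]#[N+:7][O-:3].O=C[C:6](F)=[CH2:8]>>N#C[C:9]1=[N:7][O:3][C@:6](F)(C=O)[CH2:8]1`: C9-C8 and O3-C6. As drawn, from left to right, this step is a 1,3-dipolar cycloaddition of a nitrile oxide to an alkene. The nitrile oxide `N#C[C:9]#[N+:7][O-:3]` carries a cyano group on C9, and C9 is triple-bonded to N7; N7 bears a formal positive charge, and O3, bonded to N7, bears a formal negative charge. The alkene `O=C[C:6](F)=[CH2:8]` has its double bond between C6 and C8: C8 is a methylene end, and C6 carries a fluorine atom and a formyl group. On the product side stands `N#C[C:9]1=[N:7][O:3][C@:6](F)(C=O)[CH2:8]1`, a single molecule with a five-membered ring; read from C9, the ring runs through N7, O3, C6 and C8 and back to C9. The drawing pairs the oxygen end of the nitrile oxide with C6, the alkene carbon that bears the fluorine atom and the formyl group, and pairs C9 with the methylene end C8. No bond breaks outright. C9-N7 drops from a triple to a double bond, and C8-C6 drops to a single bond. The formal charges on N7 and O3 are absent from the product as drawn. C6 is a stereocentre in the product, drawn with one configuration. Energies, geometries and harmonic frequencies alike come from B3LYP-D3(BJ)/def2-SVP, gas phase; throughout this class two molecules become one; a reaction energy here is the product side's energy less the reactant side's, taken between the separate, relaxed molecules of the two sides; each species counts as an ideal gas at 1 atm, 298.15 K. For this step the calculation gives a reaction energy of -43.6 kcal/mol in electronic energy and of -29.1 kcal/mol in free energy: its correction is +14.5 kcal/mol. The entropy term alone comes to +12.9 kcal/mol: the product is one molecule where two moved and turned freely, and that motion is now vibration; beside the entropy term stands +1.6 kcal/mol of zero-point energy and thermal enthalpy. Over all 22,021 computed steps in which two molecules become one, whatever their class, none larger than 28 non-hydrogen atoms, the median of the corrections is +18.1 kcal/mol and four in five fall between +16.1 kcal/mol and +19.7 kcal/mol; for a similar step of a class not counted here: add 18.1 kcal/mol to its electronic reaction energy; margin 2.0 kcal/mol. The margin is too narrow for some kinds of joining, though, whose correction is only about 15 kcal/mol. Within the class, over 1,539 counted steps, the correction has its median at +17.3 kcal/mol; +15.4 kcal/mol to +18.5 kcal/mol holds four of five; this step's own correction lies under that range. For a further step of the class: add 17.3 kcal/mol to its electronic reaction energy to obtain the one in free energy; margin 1.9 kcal/mol, as far as that range reaches from the median; both margins are on the correction between the two kinds of energy, neither on the level's own error. On this step, by the count of molecules alone, -43.6 kcal/mol plus 18.1 kcal/mol gives -25.5 kcal/mol, 3.6 kcal/mol from the computed -29.1 kcal/mol: outside the count's margin of 2.0 kcal/mol. The class's rule on this step: -43.6 kcal/mol plus 17.3 kcal/mol gives -26.3 kcal/mol, 2.8 kcal/mol from the computed -29.1 kcal/mol, outside the class's margin of 1.9 kcal/mol; of the two the class's rule lands nearer. B3LYP-D3(BJ)/def2-SVP puts this step's electronic reaction energy too high: on the same geometries ωB97M-V/def2-TZVP gives -55.4 kcal/mol.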